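`C[N+:3](C)([CH2:9][CH3:2])[CH-:7]c1ccc(F)cc1`

Which bonds change when this ammonium ylide splits into two molecules, and what separates the two sides of the step? A para-fluorophenyl ring sits on the ylide carbon C7, the neighbouring nitrogen N3 carries an ethyl group, with C9 bonded to the nitrogen and C2 at the chain end, and the reaction as drawn is `C[N+:3](C)([CH2:9][CH3:2])[CH-:7]c1ccc(F)cc1>>[CH2:2]=[CH2:9].C[N:3](C)[CH2:7]c1ccc(F)cc1`. The step drawn here, read from left to right, is an alpha',beta elimination of a free ammonium ylide over five centres, the ylide carbon taking the beta hydrogen, giving an alkene and a tertiary amine. The left side is one molecule, `[CH3:2][CH2:9][N+:3](C)(C)[CH-:7]c1ccc(F)cc1`, with a formal negative charge on C7, a formal positive charge on N3 and no net charge. The right side is two molecules. One is ethene, `[CH2:2]=[CH2:9]`, made up of C2 and C9 with their hydrogens. The other, `C[N:3](C)[CH2:7]c1ccc(F)cc1`, is the tertiary amine, with no formal charge on N3 or C7. The five centres are C7, N3, C9, C2 and H2. One bond forms and two break. H2-C7 is the new bond: H2 starts on the chain end C2 and ends on the ylide carbon, which becomes a methylene carbon of the benzyl group. H2-C2 breaks. C9-N3 breaks, and this parts the ethyl carbons from the nitrogen. C2-C9, drawn single in the reactant, rises to a double bond in ethene. Each reaction energy is the difference between the separate, relaxed molecules of the two sides: what the product side has, less what the reactant side has; the level is B3LYP-D3(BJ)/def2-SVP in the gas phase, for geometries and harmonic frequencies too; the class is one in which one molecule becomes two; 298.15 K, every species an ideal gas at 1 atm. This step's reaction energy is -28.5 kcal/mol in electronic energy and -43.3 kcal/mol in free energy: a correction of -14.8 kcal/mol. One molecule ends as two, so vibration has turned into free motion: the entropy term alone comes to -12.1 kcal/mol; the rest of the correction, -2.7 kcal/mol, is zero-point energy and thermal enthalpy. Taking every class together, over 8,144 computed steps in which one molecule becomes two, none larger than 24 non-hydrogen atoms, the median of the corrections is -15.1 kcal/mol and four in five fall between -17.1 kcal/mol and -13.3 kcal/mol; without a class to go by, the estimate is the electronic reaction energy less 15.1 kcal/mol, give or take 2.0 kcal/mol. That margin comes from the steps counted, most of which lose a small molecule, and does not hold for every class: many steps that split a molecule take off about 18 kcal/mol. -14.8 kcal/mol is the median correction of 34 counted steps of this one class; four in five of them lie from -15.4 kcal/mol to -14.6 kcal/mol; this step's own correction lies inside that range. The class's rule gives a further step's reaction energy in free energy as its electronic reaction energy less 14.8 kcal/mol, give or take 0.6 kcal/mol (how far that range reaches from its median); what the margin covers is the correction's spread, not the error of a reaction energy. On this step, by the count of molecules alone, -28.5 kcal/mol less 15.1 kcal/mol gives -43.6 kcal/mol, 0.3 kcal/mol from the computed -43.3 kcal/mol: inside the count's margin of 2.0 kcal/mol. With the class's median, -28.5 kcal/mol less 14.8 kcal/mol, the estimate for this step, -43.3 kcal/mol, meets the computed value to the tenth; the nearer estimate is the class's.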